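In the open chain on the left of `C/[N:8]=[CH:5]/[N-:3][N+:4]#[C:6]c1cccc(F)c1>>C[n:8]1[cH:5][n:3][n:4][c:6]1-c1cccc(F)c1`, a methyl group sits on N8, a single hydrogen on C5, and a fluorophenyl ring on C6, with the fluorine meta to the point of attachment. N8 is double-bonded to C5, and N4 is triple-bonded to C6. Between these two multiple bonds stand N3, with the formal negative charge, and N4, with the formal positive charge. The five atoms N8, C5, N3, N4 and C6 thus form a connected run, with N8 and C6 at its ends. Joining those ends closes a five-membered ring, and C6-N8 is the new bond. With the ring bonds written in localised form, C5-N8 drops to a single bond, N4-C6 drops to a double bond and N3-C5 rises to a double bond. As drawn, from left to right, this step is a ring closure of an N-imidoyl nitrile imine to a 4H-1,2,4-triazole.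

The saddle point and the minima on both sides were optimised at B3LYP-D3(BJ)/def2-SVP. The levels M06-2X/6-31G(d) and ωB97X-D/def2-SVP are single points on those geometries. How high is the barrier to this closure at the geometry's own level? How far does the number differ at the other two levels? For the energies, unless the sentence names something else, read every energy as electronic energy at B3LYP-D3(BJ)/def2-SVP in the gas phase and every barrier as measured from the reactant at its lowest located minimum.

Start with what each of the other two levels does to the number. In electronic energy in the gas phase, the change from B3LYP-D3(BJ)/def2-SVP to M06-2X/6-31G(d)//B3LYP-D3(BJ)/def2-SVP moves the barrier, counted from the reactant at its lowest located minimum, by 0.2 kcal/mol: the two values count as about the same. For the second of them, in electronic energy in the gas phase, the change from B3LYP-D3(BJ)/def2-SVP to ωB97X-D/def2-SVP//B3LYP-D3(BJ)/def2-SVP moves the barrier, counted from the reactant at its lowest located minimum, by 0.2 kcal/mol: the two values count as about the same. As for the barriers themselves, the barrier in electronic energy above the reactant at its lowest located minimum in the gas phase, always with the saddle point and the minima on both sides as optimised at B3LYP-D3(BJ)/def2-SVP, comes to 5.9 kcal/mol at B3LYP-D3(BJ)/def2-SVP, 6.1 kcal/mol at M06-2X/6-31G(d) and 5.7 kcal/mol at ωB97X-D/def2-SVP.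

Now the energy of the closed ring `Cn1cnnc1-c1cccc(F)c1` relative to the open chain `C/N=C/[N-][N+]#Cc1cccc(F)c1`. The calculation gives a reaction energy of -52.5 kcal/mol between the reactant and the product, each at its lowest located minimum, in electronic energy at B3LYP-D3(BJ)/def2-SVP in the gas phase. The single points give a reaction energy of -60.5 kcal/mol between the reactant and the product, each at its lowest located minimum, in electronic energy at M06-2X/6-31G(d)//B3LYP-D3(BJ)/def2-SVP in the gas phase, and a reaction energy of -60.8 kcal/mol between the reactant and the product, each at its lowest located minimum, in electronic energy at ωB97X-D/def2-SVP//B3LYP-D3(BJ)/def2-SVP in the gas phase.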